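What happens, bond by bond, when these two molecules react: `CC(C)(F)[C:6]#[CH:8].C[S:3][OH:4]>>CC(C)(F)/[CH:6]=[CH:8]/[S@:3](C)=[O:4]`?

Let us read the drawing from the bonds. C6-H4 forms, C8-S3 forms, and O4-H4 breaks. C6-C8 is drawn triple on the left and double on the right, and the sulfur-oxygen bond is drawn single on the left and double on the right. As drawn, from left to right, this step is a syn addition of a sulfenic acid to an alkyne over five centres, giving the vinyl sulfoxide. Partner A is `[CH:8]#[C:6]C(C)(C)F`, which bears C6 and C8, and partner B is `C[S:3][OH:4]`, which bears H4, S3 and O4.

Now look at what sits on the reacting atoms. C6 carries a carbon that holds two methyl groups and a fluorine, whereas C8 is the terminal carbon and keeps its own hydrogen. S3 carries a methyl group and O4, and H4 sits on O4. The sulfur of partner B goes to the terminal carbon of partner A, and the hydrogen on oxygen goes to the inner carbon.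

That leaves several questions open. Does the hydrogen move while the sulfur is attaching, or do these events come apart? Which of the three bonds has travelled furthest at the saddle point? Which partner sends charge to which, and what does each pay to get into shape?

Take the geometry of the saddle point to begin with. The optimised structure has C6-H4 at 1.52 Å and C8-S3 at 2.34 Å and O4-H4 at 1.11 Å at the transition state. For comparison, the ends of the path have O4-H4 at 0.97 Å at the reactant end of the path, C6-H4 at 1.10 Å at the product end of the path and C8-S3 at 1.81 Å.

We need a scale for how far each bond has come: bond orders are Wiberg bond orders in the IAO basis and charges are IAO charges, at B3LYP-D3(BJ)/def2-SVP. On that scale, C6-H4 stands at 31% of its change in bond order at the transition state, and C8-S3 stands at 47% of its change in bond order. O4-H4 stands at 32% of its change in bond order. Set against each other, at the transition state, C6-H4 is less advanced than C8-S3, and at the transition state, C8-S3 is further along than O4-H4. Now the two bonds at H4. O4-H4 and C6-H4 are about equally far along at the transition state, and along the path O4-H4 and C6-H4 change together. And the whole path? Along the path the bonds change in one stage. Where between reactant and product does the saddle point stand? The saddle point is early, and the three forming and breaking bonds have made 37% of their change in bond order on average at the transition state.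

What does the motion of the atoms at the saddle point look like? The structure has a single imaginary frequency of 457i cm-1. Of the stretching of the three forming and breaking bonds in the imaginary mode, C6-H4 makes up 61%, and of the stretching of the three forming and breaking bonds in the imaginary mode, O4-H4 makes up 31%.

Which way does charge travel between the partners? In the calculation, partner B has given up 0.20 e of charge at the transition state, and partner A has taken up 0.20 e of charge at the transition state. The frontier orbitals speak to the same question: the gap from the HOMO of partner B to the LUMO of partner A at B3LYP-D3(BJ)/def2-SVP, 6.6 eV, is smaller than the gap from the HOMO of partner A to the LUMO of partner B at B3LYP-D3(BJ)/def2-SVP, 7.6 eV.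

Only now comes the height of the step. For the energies, energies are given in enthalpy at ωB97M-V/def2-TZVP//B3LYP-D3(BJ)/def2-SVP in the gas phase and a barrier is counted from the complex of the two partners, unless something else is named. The climb comes out as a 14.7 kcal/mol barrier above the complex of the two partners, in enthalpy at ωB97M-V/def2-TZVP//B3LYP-D3(BJ)/def2-SVP in the gas phase.

What does it cost to bend each partner into shape, and what do the distorted partners get back from each other? The 18.6 kcal/mol of electronic energy to distort partner A, the 13.0 kcal/mol of electronic energy to distort partner B and the electronic interaction energy of -25.4 kcal/mol between them add up to the barrier of 6.2 kcal/mol in electronic energy above the separated molecules at B3LYP-D3(BJ)/def2-SVP in the gas phase.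

Where, then, does the step end? The step ends with a reaction energy that comes to -27.8 kcal/mol between the minima at the two ends of the path, in enthalpy at ωB97M-V/def2-TZVP//B3LYP-D3(BJ)/def2-SVP in the gas phase.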